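The step as drawn, with labels on the reacting atoms, starts from two partners at the reactant end of the path: `CC[C:7]#[N+:2][CH2-:5].c1cncc([C:9]#[CH:3])c1>>CC[C:7]1=[N:2][CH2:5][C:9](c2cccnc2)=[CH:3]1`. As drawn, from left to right, this step is a 1,3-dipolar cycloaddition of a nitrile ylide to an alkyne.

In the left partner, C7 carries an ethyl group and is joined to N2 by a triple bond. N2 bears a formal positive charge. C5 is a methylene end bound to N2, and it bears a formal negative charge. In the right partner, a terminal alkyne, C9 and C3 are joined by a triple bond. C3 carries one hydrogen, and C9 carries a pyridine ring. No bond within the pyridine ring forms or breaks as drawn.

Two bonds form as drawn: C7-C3 and C5-C9. On the right side of the drawing, C7 is bonded to the ethyl group, to N2 and to C3, while C9 is bonded to the pyridine ring, to C3 and to C5. The drawn product carries a five-membered ring. Its members are C7, N2, C5, C9 and C3. Within it, a double bond joins C7 to N2, another joins C9 to C3, and C5 stands as a methylene between N2 and C9. C3-C9 is drawn triple on the left and double on the right. The right side of the drawing carries no formal charges.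

Energies and bond orders now enter. Unless something else is named, barriers are counted from the complex of the two partners and given in electronic energy, in the gas phase, at B3LYP-D3(BJ)/def2-SVP. By bond order is meant the Wiberg bond order in the IAO basis.

The atoms to look at are the two pairs that carry the forming bonds, C7 with C3 and C5 with C9. 1% into the stretch of the path in which the bonds change, the electronic energy at B3LYP-D3(BJ)/def2-SVP in the gas phase stands at 6.0 kcal/mol above the complex of the two partners; C7-C3 is 2.64 Å long (bond order 0.08), C5-C9 is 3.01 Å long (0.05).

Where on the path does the transition state lie? The transition state comes at 28% of the stretch of the path in which the bonds change. How high does it stand? The climb comes out as an 8.4 kcal/mol barrier above the complex of the two partners, in electronic energy at B3LYP-D3(BJ)/def2-SVP in the gas phase. Its counterpart is an 11.2 kcal/mol barrier above the complex of the two partners, in electronic energy at ωB97M-V/def2-TZVP//B3LYP-D3(BJ)/def2-SVP in the gas phase. Is this transition state early or late? Early or late is judged here by the bond orders: on average the two forming bonds have come 18% of their way at the transition state (early under 40%, late over 60%), which makes it early; the place on the way, in per cent of the stretch, is a second measure. Along the path the bonds change in one stage.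

C7 and C3, then C5 and C9, are again the atoms to look at. 52% into the stretch of the path in which the bonds change, the electronic energy at B3LYP-D3(BJ)/def2-SVP in the gas phase stands at 0.6 kcal/mol above the complex of the two partners; C7-C3 is 2.06 Å long (bond order 0.57), C5-C9 is 2.35 Å long (0.41). The path goes on beyond the point at 52% of that stretch: the energy there is still 90.2 kcal/mol above the minimum at the product end of the path. The calculation gives a reaction energy of -89.6 kcal/mol between the minima at the two ends of the path, in electronic energy at B3LYP-D3(BJ)/def2-SVP in the gas phase.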